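In `CC#[C:9][NH:6][C-:1]=[NH2+:8]>>[H]/[N:6]=[C:1](\[C:9]#CC)[NH2:8]`, how does C9 get from N6 over to C1, and how high is the climb?

Good question. Let us take it slowly, beginning with the bonds that have to be made and broken. C1-C9 forms and N6-C9 breaks. C1-N8 drops to a single bond, and C1-N6 rises to a double bond. Those are the four bond changes, and you can read each of them straight off the two drawings.

Now read the reactant, `CC#[C:9][NH:6][C-:1]=[NH2+:8]`, atom by atom. C9 is a carbon of the triple bond, and the far carbon of that triple bond carries a methyl group. C9 is bonded to N6. N6 carries one hydrogen and is bonded to C1, and C1 is doubly bonded to N8, which carries two hydrogens. The drawing puts a formal negative charge on C1 and a formal positive charge on N8. In the product, `[H]/[N:6]=[C:1](/[NH2:8])[C:9]#CC`, C1 has three neighbours: C9, N6 and N8. The triple bond is still there on C9, N6 still has its one hydrogen, N8 still has its two, and no formal charge is left. C1 and N6 are directly bonded in the reactant, so C9 moves between two neighbouring atoms.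

We need two conventions for what comes. For the energies, barriers are counted from the minimum at the reactant end of the path; unless something else is named they are given in electronic energy, in the gas phase, at B3LYP-D3(BJ)/def2-SVP. For the bonds, bond orders are Wiberg bond orders in the IAO basis and charges are IAO charges.

Now follow the atoms along the path. Keep your eye on the pair C1 and C9 and on the pair N6 and C9: 23% into the stretch of the path in which the bonds change, the electronic energy at B3LYP-D3(BJ)/def2-SVP in the gas phase stands at 43.9 kcal/mol above the minimum at the reactant end of the path; C1-C9 is 1.83 Å long (bond order 0.28), N6-C9 is 1.41 Å long (1.01).

Where does the transition state lie? The transition state comes at 61% of the stretch of the path in which the bonds change.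

How high does that saddle point stand? The calculation gives a barrier in electronic energy above the minimum at the reactant end of the path at B3LYP-D3(BJ)/def2-SVP in the gas phase that comes to 56.4 kcal/mol, alongside a barrier in electronic energy above the minimum at the reactant end of the path at ωB97M-V/def2-TZVP//B3LYP-D3(BJ)/def2-SVP in the gas phase that comes to 59.6 kcal/mol.

How far have the bond changes come at that transition state? Judged by how far the bond changes have come at the transition state, 58% on average (under 40% early, over 60% late), the transition state is central; the per cent of the stretch says where it lies on the way, which is another measure.

Do C1-C9 and N6-C9 change together, or one after the other? Along the path N6-C9 lags behind C1-C9.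

Where does each of the two reach the midpoint of its change? C1-C9 reaches half of its change at 43% of the stretch of the path in which the bonds change, and N6-C9 reaches half of its change at 68% of that stretch.

Now look again at C1-C9 and N6-C9: 77% into the stretch of the path in which the bonds change, the electronic energy at B3LYP-D3(BJ)/def2-SVP in the gas phase stands at 52.1 kcal/mol above the minimum at the reactant end of the path; C1-C9 is 1.48 Å long (bond order 0.94), N6-C9 is 1.73 Å long (0.45).

At 77% of that stretch the path is not yet at its end: the energy there lies 83.1 kcal/mol above the minimum at the product end of the path. The calculation gives a reaction energy in electronic energy between the minima at the two ends of the path at B3LYP-D3(BJ)/def2-SVP in the gas phase that comes to -31.0 kcal/mol.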